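As drawn, `CC(C)(C)O[C@H:9]([CH2:6][CH:2]=[CH2:7])[CH:1]=[CH2:5]>>CC(C)(C)O/[CH:9]=[CH:1]\[CH2:5][CH2:7][CH:2]=[CH2:6]` places one oxygen substituent at the reacting atoms: a tert-butoxy group, joined through its oxygen to C9. As drawn, from left to right, this step is a Cope rearrangement. In the reactant, C9 is a stereocentre and bears four different groups: that oxygen, one hydrogen, the vinyl carbon C1 and the methylene carbon C6. C1 is doubly bonded to the terminal methylene carbon C5. C6 is bonded to C2, and C2 is doubly bonded to the terminal methylene carbon C7. The reacting atoms therefore make up an open chain of six carbons, running C5, C1, C9, C6, C2, C7, with a double bond at each end. The oxygen stands on C9, one of the two central carbons of this chain, and C6, the other central carbon, bears hydrogens alone. The two ends of the chain join as C7-C5 forms, and the chain is cut at its centre as C6-C9 breaks. C1-C5 drops to a single bond and C9-C1 rises to a double bond. On the other side of the chain, C7-C2 drops to a single bond and C2-C6 rises to a double bond. In the product, C5 and C7 are adjacent methylene carbons, C6 is a terminal methylene carbon, and the stereocentre is gone: C9 now bears the oxygen and one hydrogen on a double bond, with the oxygen and C5 drawn cis across it. At the saddle point, the reacting atoms form a ring of six atoms, in a chair. Geometries from B3LYP-D3(BJ)/def2-SVP; on them electronic energies in the gas phase, barriers from the reactant at its lowest located minimum. -0.6 kcal/mol: by so much this step's barrier moves from B3LYP-D3(BJ)/def2-SVP, 31.6 kcal/mol, to B3LYP-D3(BJ)/def2-TZVP, 31.0 kcal/mol. In its class, 506 steps computed alike, the same change comes to -0.3 kcal/mol in the median and to between -1.0 kcal/mol and +0.7 kcal/mol in eight of ten: this step lies inside that span. Between B3LYP-D3(BJ)/def2-SVP and B3LYP-D3(BJ)/def2-TZVP the class's median move is small, -0.3 kcal/mol: on a next step of this class computed alike it is the allowance that counts: 1.0 kcal/mol around the barrier at B3LYP-D3(BJ)/def2-SVP with the median added, as in eight of ten or more of these steps. On this step itself 31.6 kcal/mol with the median added gives 31.3 kcal/mol, 0.3 kcal/mol from the 31.0 kcal/mol at B3LYP-D3(BJ)/def2-TZVP: within that allowance.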